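With an isopropyl group, a cyano group, one hydrogen and one oxygen on the same nitrogen, which bonds change in `C[CH:7](C)[N@@H+:9](C#N)[O-:6]>>C[CH:7](C)[O:6][NH:9]C#N`, and how high is the barrier of this step?

This step is classed by the bonds that change in it: a carbon-oxygen bond forms and a carbon-nitrogen bond breaks; the other members are steps that start from one molecule, taken from a public data set and computed anew, that share this pattern. Of a structure only the changing bonds, and which of them have an atom in common, decide on membership; 10 non-hydrogen atoms is the largest member's size.

The reactant is a single neutral molecule with two formal charges. N9 bears the positive charge and four substituents: the secondary carbon C7 of the isopropyl group, the cyano carbon, one hydrogen and O6. As drawn, N9 is a stereocentre. O6 bears the negative charge and has N9 as its one bonded neighbour. C7 carries two methyl groups and one hydrogen, and it is bonded to N9 with no bond to O6. N9 is the one atom between C7 and O6. Both changes of the step meet at C7: C7-N9 breaks and C7-O6 forms. In the product `C[CH:7](C)[O:6][NH:9]C#N`, the new bond joins the isopropyl group to O6, which now stands between C7 and N9 and bears no formal charge. N9 now bears three substituents and no formal charge.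

The two barriers are taken from the minimum at the reactant end of the path; one level serves throughout, B3LYP-D3(BJ)/def2-SVP in the gas phase, for geometries and harmonic frequencies too; in this class one molecule passes through the saddle point. No vibration is ever at rest; what all of them keep at absolute zero is the zero-point energy, and its change enters the barrier. This step's barrier: 43.9 kcal/mol in electronic energy, 41.8 kcal/mol with zero-point energy; the correction is -2.1 kcal/mol. Four in five of 137 counted steps of the class show a correction from -2.7 kcal/mol to -0.9 kcal/mol, median -2.1 kcal/mol; this step's correction lies inside that range. An estimate for a further step of the class: its electronic barrier with 2.1 kcal/mol taken off, give or take 1.2 kcal/mol; at least four counted steps in five bear that out. Here: 43.9 kcal/mol less 2.1 kcal/mol leaves 41.8 kcal/mol, against 41.8 kcal/mol computed: 0.0 kcal/mol apart, inside the margin.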